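`C=C[C:2]#[N+:8][O-:6].O=C1CC[CH:4]=[C:1]1Br>>C=C[C:2]1=[N:8][O:6][C@H:4]2CCC(=O)[C@@:1]12Br`

`C=C[C:2]#[N+:8][O-:6].C[C:1]1=[CH:4]CCC1=O>>C=C[C:2]1=[N:8][O:6][C@H:4]2CCC(=O)[C@@:1]12C`

Taken from left to right as drawn, the one reaction is a 1,3-dipolar cycloaddition of a nitrile oxide to an alkene and so is the other.

Both reactions have the same molecule on the left-hand side: the nitrile oxide with a vinyl group on C2, a triple bond C2-N8, a positive formal charge on N8 and a negative one on O6. Its partner in each member is a five-membered carbon ring with a ketone carbonyl and the ring double bond C1-C4, where C1 is the ring atom bonded to the carbonyl carbon. The right-hand side of each reaction is one molecule with two rings, the carbon ring and a new five-membered ring of C2, N8, O6, C4 and C1, and the two rings share C1-C4. Two bonds are new there, C2-C1 and O6-C4. As drawn, no bond is gone entirely: C2-N8 is a double bond on the right-hand side, C1-C4 a single bond, and the formal charges on N8 and O6 are absent. The one change of group sits on C1, itself an atom whose bonds change: the bromo member has a bromine atom there and the methyl member a methyl group, on the left-hand side at an end of the ring double bond, on the right-hand side at a ring-fusion carbon bonded to C2, C4, the carbonyl carbon and that group.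

For both members the reaction energy is taken between the separate, relaxed molecules of the two sides, right-hand side less left-hand side; what is compared throughout is the reaction energy at B3LYP-D3(BJ)/def2-SVP in the gas phase; the structures of reactants and products were optimised once, at B3LYP-D3(BJ)/def2-SVP, and their harmonic frequencies come from that level too; a difference of 1.0 kcal/mol or less is too close to call; above that, the lower reaction energy is the more negative or less positive one; each free energy is that of ideal gases at 1 atm and 298.15 K; a product that is one molecule has less free motion than the two reactants had, and only the free energy counts that loss of entropy.

In electronic energy the bromo member shows a reaction energy of -40.4 kcal/mol, the methyl member one of -38.7 kcal/mol: a difference of 1.7 kcal/mol, and the bromo member lies lower.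

The reaction energies in free energy are -21.9 kcal/mol (the bromo member) and -20.0 kcal/mol (the methyl member); the two differ by 1.9 kcal/mol, with the bromo member the lower.

Run the methyl member's reaction forwards and the bromo member's backwards, on paper: the energy of that exchange is the methyl member's reaction energy less the bromo member's.

From electronic energy to free energy, +18.5 kcal/mol is the shift of the bromo member's reaction energy and +18.7 kcal/mol that of the methyl member's; the difference between the two changes by 0.2 kcal/mol, from +1.7 kcal/mol to +1.9 kcal/mol.

From 961 reactions of this class 865 pairs were formed and counted: 0.5 kcal/mol is the median size of a difference's change, 17.2 kcal/mol that of a reaction energy's shift; in eight pairs out of ten the change is 1.0 kcal/mol or less; 624 pairs can be ranked in electronic energy, and in free energy the ranking is unchanged in 553, reversed in none and lost, as too close, in 71; that count includes this pair.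

For a pair of the class that was not counted, take the difference in free energy to be its value in electronic energy: within 1.0 kcal/mol of that value eight times out of ten; of the 624 ranked pairs the ranking survives in 553; single reaction energies are shifted at least twice as much, 17.2 kcal/mol against 0.5 kcal/mol in the median; the 1.0 kcal/mol reflects how the differences scatter, not how accurate the harmonic treatment is.

Carried over unchanged, this pair's difference would be off by 0.2 kcal/mol, within the 1.0 kcal/mol allowed; the bromo member stays the lower member, in electronic energy and in free energy.

How often such an estimate holds was counted on some computed cases of the class; for further cases it may hold less often.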